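What could the forecaster see, and what stayed hidden? It saw the drawn structures, the list of bonds that change, and what was asked; it saw no energy and no distance from the calculation.

So what exactly is on the page? The reactant is `CC[C@@H]1[C@@H:7]2[CH:5]=[N:1][C@@:2](C)([N:3]=[N:9]2)[C@H]1C=O`, a six-membered ring spanned by a bridge of two doubly bonded nitrogen atoms. The bridge ends at C2 and C7. C2 carries a methyl group and is bonded to N1, and N1 is double bonded to C5, which is bonded to C7. The carbon next to C2 bears the aldehyde group, and the carbon next to C7 bears the ethyl group. The products are `CC[C@@H]1[CH:7]=[CH:5][N:1]=[C:2](C)[C@H]1C=O` and `[N:9]#[N:3]`. C2-N3 and N9-C7 break. C2-N1 rises to a double bond and C7-C5 rises to a double bond, C5-N1 drops to a single bond, and N3-N9 rises to a triple bond.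

What does that allow a reader to foresee? The forecaster reasoned that the great stability of dinitrogen should drive the step strongly and hold the barrier down. The forecaster expected an early transition state for the same reason. The forecaster judged that the two breaking bonds would be unequal. The forecaster reasoned that the fully substituted C2 should part from N3 more easily, and that conjugation developing between C2 and N1 should help it. C2-N3 should therefore be the longer bond at the transition state. The forecaster thought that the secondary carbon C7 would get less ease from substitution. N9-C7 should therefore stay the shorter bond.

What has to be known now? Energies come first, and before any energy can be judged its terms must be fixed: energies are given in electronic energy with zero-point energy at ωB97M-V/def2-TZVP//B3LYP-D3(BJ)/def2-SVP in the gas phase, unless something else is named, and a barrier is counted from the reactant at its lowest located minimum. The two ends of the step are joined by a reaction energy of -37.7 kcal/mol in electronic energy with zero-point energy between the separate, relaxed molecules of the two sides at ωB97M-V/def2-TZVP//B3LYP-D3(BJ)/def2-SVP in the gas phase. And the climb between them? The calculation arrives at a barrier of 9.2 kcal/mol in electronic energy with zero-point energy above the reactant at its lowest located minimum at ωB97M-V/def2-TZVP//B3LYP-D3(BJ)/def2-SVP in the gas phase. The blind forecast of 21.0 kcal/mol for the barrier in electronic energy with zero-point energy above the reactant at its lowest located minimum at ωB97M-V/def2-TZVP//B3LYP-D3(BJ)/def2-SVP in the gas phase was 11.8 kcal/mol too high.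

Is the transition state a true saddle point? Its vibrations include a single imaginary frequency of 499i cm-1.

What happens to the two breaking bonds on the way there? Take C2-N3. The path starts it at a C2-N3 distance of 1.52 Å at the reactant end of the path and carries it to a C2-N3 distance of 1.82 Å at the transition state. The forecast of 2.05 Å for C2-N3 was 0.23 Å too long. Now the other bond. In the computed path it runs from an N9-C7 distance of 1.50 Å at the reactant end of the path to an N9-C7 distance of 1.83 Å at the transition state. The forecast of 1.85 Å for N9-C7 was 0.02 Å too long, which counts as a hit.

Distances are one measure, and a second one needs defining: bond orders are Wiberg bond orders in the IAO basis and charges are IAO charges, at B3LYP-D3(BJ)/def2-SVP. How much of the two breaking bonds remains at the top of the climb? The optimised structure has a C2-N3 bond order of 0.56 at the transition state and an N9-C7 bond order of 0.58. Is either one in front? C2-N3 and N9-C7 are about equally far along at the transition state, with a synchronicity of 1.00 at the transition state. Does the motion across the saddle favour one of them? C2-N3 makes up 46% of the stretching of the two breaking bonds in the imaginary mode, and N9-C7 makes up 54% of the stretching of the two breaking bonds in the imaginary mode. Is there any halt on the way? The path runs in one stage, and along the path C2-N3 and N9-C7 change together.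

And the bonds that only change order? The transition state has an N3-N9 bond order of 2.33 at the transition state, a C2-N1 bond order of 1.26 and a C7-C5 bond order of 1.25. Beside them stands a C5-N1 bond order of 1.58.

How far along is the whole event, then? On average the two breaking bonds stand at 39% of their change in bond order. The blind forecast that the transition state would be early holds: the saddle point is early.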